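`O=C(C(F)(F)F)[C:8]#[N+:7][S-:1].C/[CH:4]=[N:6]/C`

C8 in `O=C(C(F)(F)F)[C:8]#[N+:7][S-:1]` carries a carbonyl group, and that carbonyl carbon in turn carries a trifluoromethyl group. The same C8 is joined by a triple bond to N7, which holds a formal plus charge, and N7 is bonded to S1, which holds a formal minus charge. The other molecule, `C/[CH:4]=[N:6]/C`, has a double bond between C4 and N6; C4 bears a methyl group and a hydrogen, and N6 bears a methyl group. The right-hand side of the step is `C[C@@H:4]1[C:8](C(=O)C(F)(F)F)=[N:7][S:1][N:6]1C`. Its ring has five members. Trace that ring atom by atom and two new bonds appear, C8-C4 and S1-N6. C4-N6 drops to a single bond. C8-N7 is drawn triple on one side and double on the other. In the ring neither N7 nor S1 holds a formal charge. The carbonyl group stays on C8, and each methyl group stays on its atom. A drawing is a claim about the two ends and nothing more; it gives no distance and no energy. Those have to come from the calculation.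

The step drawn here, read from left to right, is a 1,3-dipolar cycloaddition of a nitrile sulfide to an imine. This way round is computed here as a rival to the other one; whether partners of these two kinds take it in an experiment is not said here.

Before any number is accepted, its terms need stating: energies are given in electronic energy at B3LYP-D3(BJ)/def2-SVP in the gas phase, unless something else is named, and a barrier is counted from the complex of the two partners. The bond orders are of Wiberg's kind, in the IAO basis. Along the path the bonds change in one stage.

Now the two forming bonds. How long are C8-C4 and S1-N6 on the climb, and what bond orders do they carry there? 25% into the stretch of the path in which the bonds change, the electronic energy at B3LYP-D3(BJ)/def2-SVP in the gas phase stands at 19.5 kcal/mol above the complex of the two partners; C8-C4 is 2.22 Å long (bond order 0.21), S1-N6 is 2.75 Å long (0.15). Where, then, does the transition state lie? The transition state comes at 34% of the stretch of the path in which the bonds change. And how high does that saddle point stand above the complex? The calculation gives a 20.3 kcal/mol barrier in electronic energy above the complex of the two partners at B3LYP-D3(BJ)/def2-SVP in the gas phase. Beside it stands a 21.7 kcal/mol barrier in electronic energy above the complex of the two partners at ωB97M-V/def2-TZVP//B3LYP-D3(BJ)/def2-SVP in the gas phase. How far have the two forming bonds come at the saddle point, judged by their bond orders? The two forming bonds have made 31% of their change in bond order at the transition state, on average: by that measure (under 40% early, over 60% late) it is early; where it lies on the way, in per cent of the stretch, is another measure.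

What of C8-C4 and S1-N6 on the far side of the saddle point? 48% into the stretch of the path in which the bonds change, the electronic energy at B3LYP-D3(BJ)/def2-SVP in the gas phase stands at 16.6 kcal/mol above the complex of the two partners; C8-C4 is 1.85 Å long (bond order 0.63), S1-N6 is 2.59 Å long (0.44). At 48% of that stretch the path is not yet at its end: the energy there lies 37.9 kcal/mol above the minimum at the product end of the path. The step as computed has a reaction energy in electronic energy between the minima at the two ends of the path at B3LYP-D3(BJ)/def2-SVP in the gas phase that comes to -21.3 kcal/mol. On the same geometries the more reliable ωB97M-V/def2-TZVP gives this step a reaction energy of -36.1 kcal/mol.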